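Read the drawing with me, beginning at the groups around the reacting atoms: `C[N+:8](C)([O-:6])[CH2:3]/[CH:2]=[CH:5]/c1cccnc1>>C[N:8](C)[O:6][C@H:5](c1cccnc1)[CH:2]=[CH2:3]`. The step drawn here, read from left to right, is a [2,3]-Meisenheimer rearrangement of an allylic amine oxide. What do you find on the left? The reactant is a neutral molecule with two opposite formal charges: N8 carries the positive one and two methyl groups, and O6, bonded only to N8, carries the negative one. N8 also holds the methylene carbon C3, which is bonded to C2, and C2 is joined by a double bond to C5. What sits on C5? A hydrogen and a pyridine ring, bonded through a ring carbon. Which bonds change? C5-O6 forms, C3-N8 breaks, C5-C2 drops to a single bond and C2-C3 rises to a double bond. What is new in the product? O6 now links N8 to C5, the formal charges are gone, and C5 is a stereocentre bearing O6 and a vinyl group built from C2 and C3. Electronic energies in the gas phase, barriers from the reactant at its lowest located minimum; both levels on geometries from B3LYP-D3(BJ)/def2-SVP. This step's barrier is 22.1 kcal/mol at M06-2X/def2-TZVP and 20.3 kcal/mol at ωB97M-V/def2-TZVP: it moves by -1.8 kcal/mol. Over 91 steps of the class, computed alike, that change has a median of -1.5 kcal/mol; its middle eight tenths run from -1.9 kcal/mol to +0.1 kcal/mol: this step lies inside that span. In size the class's median move, -1.5 kcal/mol, stays under the allowance, so the allowance matters more; on a next step computed alike the M06-2X/def2-TZVP barrier and the class's median together estimate the barrier that ωB97M-V/def2-TZVP would give, allowance 1.6 kcal/mol: the sum lay that near in eight of ten or more of the steps counted. If nothing is added, this step's barrier at M06-2X/def2-TZVP is 1.8 kcal/mol off the one at ωB97M-V/def2-TZVP; the sum with the median, 20.6 kcal/mol, is 0.3 kcal/mol off, within the allowance. The 91 steps counted include this step.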